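Which groups sit on or next to the reacting atoms in `[CH:1]#[N+:6][S-:9].CC[C:4]#[C:2]C(=O)OC>>CC[c:4]1[s:9][n:6][cH:1][c:2]1C(=O)OC`? As drawn, from left to right, this step is a 1,3-dipolar cycloaddition of a nitrile sulfide to an alkyne.

What does the nitrile sulfide bring? It is `[CH:1]#[N+:6][S-:9]`, a chain of three heavy atoms: C1 is triply bonded to N6, and N6 is joined to S9. C1 bears one hydrogen and no other group. N6 carries the formal positive charge and S9 the formal negative charge. Neither end of the chain has a carbon substituent.

What does the alkyne bring? It is `CC[C:4]#[C:2]C(=O)OC`, and its triple bond joins C2 and C4. C2 bears the ester group, a methyl ester attached through its carbonyl carbon. C4 bears an ethyl group. The two alkyne carbons therefore carry different groups, and the two ends of the chain are different atoms.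

Which end of one molecule meets which carbon of the other? As drawn, C1, the carbon with the hydrogen, meets C2, the carbon with the ester group. S9 meets C4, the carbon with the ethyl group. Two bonds form: C1-C2 and S9-C4.

What becomes of the two triple bonds? C1-N6 and C2-C4 are each drawn as triple in the reactants and as ring bonds in the product. No bond breaks.

What is new in the product? `CC[c:4]1[s:9][n:6][cH:1][c:2]1C(=O)OC` holds a new five-membered ring with sulfur and nitrogen side by side. C4 now bears S9 beside its ethyl group, and C2 now bears C1 beside its ester group.

On geometries from B3LYP-D3(BJ)/def2-SVP throughout: electronic energies in the gas phase, with barriers from the separated molecules.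

From M06-2X/def2-TZVP to ωB97M-V/def2-TZVP this step's barrier goes from 9.6 kcal/mol to 8.4 kcal/mol: by -1.2 kcal/mol. In its class, 298 steps computed alike, the same change comes to -1.8 kcal/mol in the median and to between -2.5 kcal/mol and -1.2 kcal/mol in eight of ten: this step lies at the upper edge of that span. In eight of ten or more of these steps the class's median, added to the barrier at M06-2X/def2-TZVP, gave the barrier at ωB97M-V/def2-TZVP to within 0.7 kcal/mol: on a next step of the class computed alike allow for that much. On this step itself 9.6 kcal/mol with the median added gives 7.8 kcal/mol, 0.6 kcal/mol from the 8.4 kcal/mol at ωB97M-V/def2-TZVP: within that allowance.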